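Groups at the reacting atoms, read off the drawing in `CN(C)C(=O)[CH:3]=[N+:7]=[N-:9].C[C:4]1=[CH:5]C1>>CN(C)C(=O)[C@@H:3]1[N:7]=[N:9][C@@:4]2(C)C[C@@H:5]12`: C3 carries one hydrogen and the carbonyl carbon of a dimethylamide group, and C4 carries a methyl group. Now each partner in turn. In the diazo compound `CN(C)C(=O)[CH:3]=[N+:7]=[N-:9]` the chain runs C3, N7, N9, with a formal positive charge on N7 and a formal negative charge on N9. N9 is the terminal nitrogen and carries nothing else. The carbonyl carbon sits directly on C3, and the amide nitrogen with its two methyl groups sits one atom beyond it. The alkene `C[C:4]1=[CH:5]C1` is a three-membered ring: C4 and C5 are joined by the double bond, and one unlabelled methylene carbon bridges them. C4 has the methyl group and no hydrogen, and C5 has one hydrogen.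

The step drawn here, read from left to right, is a 1,3-dipolar cycloaddition of a diazo compound to an alkene.

Now the bonds. Two bonds form: C3-C5 and N9-C4. The pairing as drawn puts the amide-bearing carbon C3 onto the hydrogen-bearing C5, and the terminal nitrogen N9 onto the methyl-bearing C4. Every pair of atoms joined in the reactants remains joined in the product, so nothing breaks outright. C3-N7 drops to a single bond. C5-C4 drops to a single bond. N7-N9 is drawn as a double bond on both sides of the arrow. The product `CN(C)C(=O)[C@@H:3]1[N:7]=[N:9][C@@:4]2(C)C[C@@H:5]12` carries no formal charges, and it is drawn with a defined configuration at C3, C4 and C5.

To trace the new ring, start at C3, go to N7, on to N9, across the new bond to C4, then to C5, and back to C3 along the other new bond. The three-membered ring remains and shares C5-C4 with the new ring. In the product C4 bears N9, C5, the methylene carbon and the methyl group. C5 bears C3, C4, the methylene carbon and its hydrogen. C3 bears N7, C5, its hydrogen and the carbonyl carbon of the dimethylamide group. At the saddle point the reacting atoms C3, N7, N9, C4 and C5 form a ring of five atoms, and the amide carbonyl group there is s-trans to the reacting C3-N7 double bond.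

At B3LYP-D3(BJ)/def2-SVP in the gas phase: electronic energies, counted from the complex of the two partners; a bond's progress is the share made of its change in Wiberg bond order between the path's two ends. The step has a barrier of 15.9 kcal/mol and a reaction energy of -50.5 kcal/mol. The saddle point in numbers: C3-C5 2.27 Å (bond order 0.28) and N9-C4 2.35 Å (bond order 0.23). 26%: so far, on the mean, the two forming bonds have come at the saddle point; over 657 steps of the class, computed alike, the median is 34%, and the middle eight tenths run from 27% to 39%: this step lies at the lower edge of that span, within a point of its end. These steps split at their median reaction energy, -23.3 kcal/mol: the more downhill half has its saddle points at a median of 32%, the other half at 37%: in this class the bonds have come less far at the saddle points of the more downhill steps; this step is of the more downhill half. Beside two other classes computed alike, from the most downhill on, each with its median reaction energy and the median of how far the bonds have come at its saddle points: a 1,3-dipolar cycloaddition of a nitrile imine to an alkene, 273 steps: -56.0 kcal/mol, 23%; this step's class, 657 steps: -23.3 kcal/mol, 34%; a cheletropic loss of carbon monoxide from a cyclic ketone to a diene, 333 steps: +28.4 kcal/mol, 58%. Eight of ten or more of the steps of this step's class keep within 7 points of its median; allow for as much on a next step of the class; less far the more downhill that next step is. For steps of this kind the more reliable ωB97M-V/def2-TZVP puts the reaction energy about 8 kcal/mol lower than B3LYP-D3(BJ)/def2-SVP does, which would make it about -58 kcal/mol for this step. At ωB97M-V/def2-TZVP the median reaction energy for this step's class would be about -31 kcal/mol in place of -23.3 kcal/mol.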